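A forecaster working blind saw the drawn structures, the bonds that change, the level, the medium and the question asked; no number of the calculation reached it. The reaction as drawn is `CC(=O)[CH:9]=[N+:2]=[N-:1].CCC/[CH:3]=[CH:8]/C>>CCC[C@@H:3]1[N:1]=[N:2][C@@H:9](C(C)=O)[C@H:8]1C`. The step drawn here, read from left to right, is a 1,3-dipolar cycloaddition of a diazo compound to an alkene. Partner A is `CC(=O)[CH:9]=[N+:2]=[N-:1]`, which bears N1, N2 and C9, and partner B is `C/[CH:8]=[CH:3]/CCC`, which bears C3 and C8.

The drawing itself settles a good deal. Partner A carries an acetyl group on C9, and partner B carries a propyl group on C3 and a methyl group on C8. Two bonds form, C9-C8 and N1-C3. C9-N2 drops to a single bond, and C8-C3 drops to a single bond. The atoms C3, N1, N2, C9 and C8 make up the five-membered ring of the product.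

What the drawing leaves open is how the two new bonds share the work and what the step costs. The forecaster reasoned that the acetyl group would draw electron density out of partner A. It reasoned that the filled pi orbital of partner B would feed the empty orbital of partner A, and that this empty orbital would have its largest coefficient on C9, though that last premise is probably mistaken, since in a diazo ketone the empty orbital is normally larger on the terminal nitrogen. From that premise the forecaster argued, probably wrongly, that the terminal nitrogen would be the poorer acceptor. C9-C8 should then be the shorter forming bond at the transition state, and N1-C3 should stay clearly longer. The forecaster concluded that the transition state would be early, since both forming bonds should still be well over their final lengths. On the cost, the forecaster judged that a diazo compound carrying an acyl group would be a reluctant dipole. It assumed that an internal alkene bearing only alkyl groups would offer no strong activation, and that the substituents on both reacting carbons would add to the cost.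

The calculation locates a saddle point with a single imaginary frequency of 455i cm-1. The optimised structure has C9-C8 measuring 2.27 Å at the transition state; the forecast of 2.25 Å for C9-C8 proved 0.02 Å too short, which counts as a hit. At the nitrogen end of the ring, the structure shows N1-C3 measuring 2.16 Å. The forecast of 2.45 Å for N1-C3 proved 0.29 Å too long. The path closes with C9-C8 measuring 1.55 Å at the product end of the path and N1-C3 measuring 1.49 Å. C9-C8 makes up 59% of the stretching of the two forming bonds in the imaginary mode, and N1-C3 makes up 41% of the stretching of the two forming bonds in the imaginary mode.

Lengths alone leave open how far each bond has come. The charges are IAO charges and the bond orders are of Wiberg's kind, in the IAO basis, at B3LYP-D3(BJ)/def2-SVP. The saddle point carries a C9-C8 bond order of 0.35 at the transition state and an N1-C3 bond order of 0.36. The bonds already present in the two partners stand at a C9-N2 bond order of 1.21, an N2-N1 bond order of 2.25 and a C8-C3 bond order of 1.51. C9-C8 has made 36% of its change in bond order, and N1-C3 has made 37% of its change in bond order. At the transition state, N1-C3 and C9-C8 are about equally far along, and along the path N1-C3 and C9-C8 change together. The path has a single stage. The two forming bonds have made 36% of their change in bond order on average at the transition state. The blind forecast that the transition state would be early holds: the saddle point is early.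

Attention now turns to the energy. Here the level is ωB97M-V/def2-TZVP//B3LYP-D3(BJ)/def2-SVP in the gas phase, energies are told in electronic energy and a barrier is measured from the separated molecules, save where something else is named. The whole step carries a -31.7 kcal/mol reaction energy at ωB97M-V/def2-TZVP//B3LYP-D3(BJ)/def2-SVP in the gas phase, in electronic energy, between the separate, relaxed molecules of the two sides. The climb to the saddle point can be split into the cost of deforming each partner and the attraction between the deformed pair. The electronic distortion energy of partner A at B3LYP-D3(BJ)/def2-SVP in the gas phase, 25.3 kcal/mol, is larger than that of partner B, 10.2 kcal/mol. The 25.3 kcal/mol of electronic energy to distort partner A, the 10.2 kcal/mol of electronic energy to distort partner B and the electronic interaction energy of -18.9 kcal/mol between them add up to the barrier of 16.6 kcal/mol in electronic energy above the separated molecules at B3LYP-D3(BJ)/def2-SVP in the gas phase. The calculation's final figure for the climb is a barrier of 20.7 kcal/mol at ωB97M-V/def2-TZVP//B3LYP-D3(BJ)/def2-SVP in the gas phase, in electronic energy, above the separated molecules, and the blind forecast of 22.0 kcal/mol for the barrier in electronic energy above the separated molecules at ωB97M-V/def2-TZVP//B3LYP-D3(BJ)/def2-SVP in the gas phase proved 1.3 kcal/mol too high, which counts as a hit.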